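Student: When `CC(C)O[C@H:5](C)[C:6](=O)[N:1]=[N+:2]=[N-:8]` loses dinitrogen and becomes `CC(C)O[C@H](C)N=C=O`, how high is the barrier, and what does the transition state look like?

Tutor: The forecaster pictured one single motion in which dinitrogen would depart while C5 would slide from C6 onto N1. Let us look at the same drawing. C5 carries a methyl group and an isopropoxy group, and it is bonded to the carbonyl carbon C6. C6 in turn is bonded to N1 of the azide chain. Across the step C5-N1 forms, C5-C6 and N1-N2 break, and N2 and N8 leave as dinitrogen.

The groups on C5 came next. The forecaster reasoned that both groups would make C5 electron-rich. It reasoned that C5 could then donate the electrons of the breaking C5-C6 bond into the developing electron-poor nitrogen. The forecaster thought that the alkoxy oxygen in particular could stabilise positive character on C5. It expected C5 to move more easily than a simple alkyl group, so the barrier should sit somewhat below that of a plain alkyl acyl azide. The forecaster argued that the carbonyl oxygen would help by becoming the isocyanate oxygen.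

For the geometry the forecaster expected C5-N1 to be still long at the transition state, because much of the driving force would come from nitrogen loss. The N1-N2 bond should be stretched substantially and should remain unbroken at that point. The forecaster pictured C5 partly bonded to both C6 and N1. The forecaster reasoned that the breaking and forming bonds would have progressed to a like degree, and it concluded that the transition state would be central.

Now let us go through the calculation patiently, beginning with the energy. What follows is electronic energy at ωB97M-V/def2-TZVP on geometries from B3LYP-D3(BJ)/def2-SVP in the gas phase wherever nothing else is named, with each barrier counted from the reactant at its lowest located minimum. For the passage from the azide over the saddle point, the calculation gives a 27.4 kcal/mol barrier in electronic energy above the reactant at its lowest located minimum at ωB97M-V/def2-TZVP//B3LYP-D3(BJ)/def2-SVP in the gas phase. The blind forecast of 25.0 kcal/mol for the barrier in electronic energy above the reactant at its lowest located minimum at ωB97M-V/def2-TZVP//B3LYP-D3(BJ)/def2-SVP in the gas phase was 2.4 kcal/mol too low. The whole step carries a -58.8 kcal/mol reaction energy in electronic energy between the separate, relaxed molecules of the two sides at ωB97M-V/def2-TZVP//B3LYP-D3(BJ)/def2-SVP in the gas phase.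

Next comes the geometry, and we begin with the bond that forms. C6 stands between C5 and N1 in the reactant. The isocyanate has C5-N1 at 1.46 Å at the product end of the path. The saddle point shows C5-N1 at 2.26 Å at the transition state. The forecast of 2.05 Å for C5-N1 was 0.21 Å too short.

Then we move along the azide chain to the bond that breaks there. The path starts from N1-N2 at 1.24 Å at the reactant end of the path, and the saddle point shows N1-N2 at 1.73 Å at the transition state. The forecast of 1.62 Å for N1-N2 was 0.11 Å too short, which counts as a hit. The remaining bond that breaks is the one joining C5 to the carbonyl carbon. For it the calculation traces C5-C6 at 1.53 Å at the reactant end of the path and then C5-C6 at 1.64 Å at the transition state.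

Distances are one view of the saddle point, and a second measure helps with its shape. By bond order is meant the Wiberg bond order in the IAO basis, by charge the IAO charge, at B3LYP-D3(BJ)/def2-SVP. The saddle point has a bond order of 0.11 for C5-N1 at the transition state, a bond order of 0.72 for C5-C6 and a bond order of 0.55 for N1-N2. The bond order of N1-N2 at the transition state, 0.55, is smaller than that of C5-C6, 0.72. The two remaining bonds on the list show a bond order of 1.46 for C6-N1 at the transition state and a bond order of 2.82 for N2-N8.

The charges offer a view of the azide chain. The atom that departs with N8 appears as N2 with a charge of 0.36 e at the reactant end of the path, then as N2 with a charge of 0.15 e at the transition state. Its neighbour appears as N1 with a charge of -0.31 e at the reactant end of the path, then as N1 with a charge of -0.28 e at the transition state.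

That leaves the look of the transition state, so we set each bond against its end point. N1-N2 has covered 62% of the way to its product bond order. On the carbon side, C5-C6 has covered 23% of the way to its product bond order, and C5-N1 has covered 11% of the way to its product bond order. The breaking and forming bonds have thus progressed less evenly than the forecaster expected, with N1-N2 ahead of the other two. On average the three forming and breaking bonds stand at 32% of their change in bond order. The path runs in one stage. The blind forecast that the transition state would be central does not hold: the transition state is early.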